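Student: How do I work out what happens when these two molecules lose dihydrogen and join, and what it costs?

Here is the problem in full. Take the reaction `[H]/N=[CH:6]\C.C/[CH:7]=[C:3](\N)[CH3:5]>>[H]/N=[C:6](\C)[CH:7](C)[C:3](N)=[CH2:5].[H][H]`. What are the barrier and the reaction energy, in the following convention? The saddle point and the energies are the RGD1 data set's: electronic energies at B3LYP-D3/TZVP in the gas phase, each side as the set optimised it, each molecule on its own. The set assigned the saddle point to this reaction with a trained classifier and reports no path followed from it at a DFT level. Bond orders (Wiberg, IAO basis) and IAO charges are ours, at B3LYP-D3(BJ)/def2-SVP on the set's geometries.

Read the structures side by side. In the reactants, C6 is the imine carbon and carries H6. The other molecule has a double bond between C7 and C3, an amino group on C3, and a methyl group at C5 that holds H5. In the products, C6 is bonded to C7, and H5 and H6 make up dihydrogen. Two bonds form, C7-C6 and H5-H6, and two bonds break, C6-H6 and C5-H5. C3-C7 drops to a single bond, and C5-C3 rises to a double bond. The reacting atoms C6, C7, C3, C5, H5 and H6 form a ring of six atoms at the transition state.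

Which of the two new bonds has come further at the saddle point? The computed bond orders answer: the bond order of C7-C6 at the transition state, 0.82, is larger than that of H5-H6, 0.37. In shares of change, C7-C6 has made 86% of its change in bond order at the transition state, and H5-H6 has made 37% of its change in bond order.

How do the two breaking bonds to hydrogen compare? Here at the transition state, C5-H5 and C6-H6 are about equally far along.

Where does the saddle point stand overall? By the calculation, on average the four forming and breaking bonds stand at 56% of their change in bond order at the transition state, and this is a central transition state.

How high is the climb? The calculation finds a 62.5 kcal/mol barrier above the separate reactants.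

What separates the two sides in energy? The computed energies give a reaction energy that comes to 9.2 kcal/mol.

And the way back? The back reaction has a reverse barrier of 53.3 kcal/mol above the separate products.

In short: a barrier of 62.5 kcal/mol above the separate reactants at B3LYP-D3/TZVP; a reaction energy of 9.2 kcal/mol at B3LYP-D3/TZVP.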